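How high is the barrier of the step `c1ccc([C:9]#[N+:6][S-:3])cc1.C/[CH:7]=[CH:8]\c1ccoc1>>C[C@H:7]1[C:9](c2ccccc2)=[N:6][S:3][C@H:8]1c1ccoc1`, and what does its transition state look like?

The forecaster pictured the nitrile sulfide as a linear dipole with a nucleophilic sulfur end and an electrophilic carbon end at C9. As drawn, from left to right, this step is a 1,3-dipolar cycloaddition of a nitrile sulfide to an alkene. Read off the drawing, S3 is bonded to N6 and N6 to C9, which carries the phenyl group. C7 carries the methyl group and C8 the furan ring, and the two are joined by a double bond. C9-C7 forms, S3-C8 forms, C9-N6 drops from a triple to a double bond, and C7-C8 drops to a single bond. The product holds a five-membered ring.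

The forecaster reasoned that the furan ring would push density toward C7, which would make C7 the nucleophilic carbon of the alkene. It reasoned that C8 would be the carbon best able to carry developing positive character. The forecaster expected C9-C7 to be the more developed of the two new bonds, since that pairing should have the best orbital match. It argued that S3-C8 should trail, with a larger and more diffuse sulfur at one end and a flat ring on C8 that could stabilize a partial charge. Both distances should stay well beyond their final single-bond lengths, and the alkene and the dipole should be only lightly distorted. The forecaster concluded that the transition state would be early. The nitrile sulfide should be a reactive dipole, but the alkene should be unactivated and cis-disubstituted. The forecaster reasoned that the loss of translational and rotational entropy on association would add to the electronic barrier.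

The optimised structure has C9-C7 at 2.20 Å at the transition state. The forecast of 2.25 Å for C9-C7 was 0.05 Å too long, which counts as a hit. On the sulfur side, the same structure has S3-C8 at 2.82 Å. The forecast of 2.55 Å for S3-C8 was 0.27 Å too short. Next come C9-C7 at 1.53 Å at the product end of the path and S3-C8 at 1.86 Å.

How far have the bonds come? Bond orders are Wiberg bond orders in the IAO basis and charges are IAO charges, at B3LYP-D3(BJ)/def2-SVP. The calculation has a bond order of 0.32 for C9-C7 at the transition state and a bond order of 0.22 for S3-C8. Beside these stand a bond order of 2.09 for C9-N6 and a bond order of 1.53 for C7-C8. Counted as progress, C9-C7 has made 33% of its change in bond order, and S3-C8 has made 23% of its change in bond order. On average the two forming bonds stand at 28% of their change in bond order, and the structure has a synchronicity of 0.83 at the transition state. The blind forecast that the transition state would be early holds: the transition state is early. Along the whole reaction coordinate, the path runs in one stage.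

The charges on the two ends of the dipole come next. The computed values are a charge of -0.11 e on S3 at the reactant end of the path and then a charge of 0.02 e on S3 at the transition state. Its partner atom has a charge of 0.13 e on C9 at the reactant end of the path and then a charge of 0.10 e on C9 at the transition state.

That leaves the energies. Energies are given in free energy (harmonic, 1 atm) at ωB97M-V/def2-TZVP//B3LYP-D3(BJ)/def2-SVP in the gas phase and a barrier is counted from the separated molecules, unless something else is named. The step comes out with a reaction energy of -31.8 kcal/mol at ωB97M-V/def2-TZVP//B3LYP-D3(BJ)/def2-SVP in the gas phase, in free energy (harmonic, 1 atm), between the separate, relaxed molecules of the two sides. The surrounding medium is a separate question. At B3LYP-D3(BJ)/def2-SVP, in electronic energy, the SMD (solvation model based on density) continuum model of acetonitrile in place of the gas phase raises the barrier, counted from the separated molecules, by 2.9 kcal/mol, and at B3LYP-D3(BJ)/def2-SVP, in electronic energy, the SMD (solvation model based on density) continuum model of toluene in place of the gas phase raises the barrier, counted from the separated molecules, by 2.8 kcal/mol. For the barrier itself, keeping the structures of the saddle point and of the minima on both sides as B3LYP-D3(BJ)/def2-SVP gave them, the barrier in free energy (harmonic, 1 atm) above the separated molecules in the gas phase is 20.1 kcal/mol at B3LYP-D3(BJ)/def2-SVP, 22.7 kcal/mol at B3LYP-D3(BJ)/def2-TZVP, 25.5 kcal/mol at M06-2X/6-311+G(d,p), 24.5 kcal/mol at ωB97X-D/def2-SVP and 25.5 kcal/mol at ωB97M-V/def2-TZVP. The blind forecast of 26.0 kcal/mol for the barrier in free energy (harmonic, 1 atm) above the separated molecules at ωB97M-V/def2-TZVP//B3LYP-D3(BJ)/def2-SVP in the gas phase was 0.5 kcal/mol too high, which counts as a hit.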